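`C[c:9]1[n:1][n:2](-c2ccccc2Cl)[c:8](=O)[o:4]1>>C[C:9]#[N+:1][N-:2]c1ccccc1Cl.O=[C:8]=[O:4]`

`C[Si](C)(C)C[n:2]1[n:1][c:9](C)[o:4][c:8]1=O>>C[Si](C)(C)C[N-:2][N+:1]#[C:9]C.O=[C:8]=[O:4]`

As drawn, from left to right, either reaction is a loss of carbon dioxide from a 1,3,4-oxadiazol-2(3H)-one to a nitrile imine.

What stays the same is the ring: the 2-chlorophenyl member and the (trimethylsilyl)methyl member both start from a ring of five atoms holding one oxygen, two nitrogens and two carbons, with a methyl group on one ring carbon and an exocyclic carbonyl oxygen on the other. In both, O4 joins C8 to C9, and N1 joins C9 to N2. Two bonds break in each reaction, C9-O4 and N2-C8, and no new connection between atoms forms. The ring thereby opens into two fragments. C8 keeps O4 and the carbonyl oxygen and becomes the carbon of carbon dioxide, with C8-O4 gaining double-bond character. The other fragment is a nitrile imine: C9 keeps its methyl group, C9-N1 is drawn as a triple bond, N1 carries a formal positive charge and N2 a formal negative one. The one group that is changed is the substituent on N2, an atom that loses a bond in the reaction, and it stays on N2 in the nitrile imine. In the 2-chlorophenyl member a benzene ring is bound directly to N2, with chlorine on the ring carbon next to the point of attachment. In the (trimethylsilyl)methyl member a methylene carbon is bound to N2, and that carbon bears a silicon atom with three methyl groups.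

Electronic energy and the gas phase apply to every barrier here; gaps of 1.0 kcal/mol or less are left uncalled; the two barriers have the same kind of zero: the reactant at its lowest located minimum; the geometries come from B3LYP-D3(BJ)/def2-SVP for both levels.

For the 2-chlorophenyl member the barrier at B3LYP-D3(BJ)/def2-SVP is 50.8 kcal/mol, for the (trimethylsilyl)methyl member it is 55.0 kcal/mol; the 2-chlorophenyl member's is the lower by 4.2 kcal/mol.

At B3LYP-D3(BJ)/def2-TZVP, the 2-chlorophenyl member has a barrier of 48.8 kcal/mol and the (trimethylsilyl)methyl member one of 52.5 kcal/mol; between the two lies a gap of 3.7 kcal/mol, the 2-chlorophenyl member being the lower.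

From B3LYP-D3(BJ)/def2-SVP to B3LYP-D3(BJ)/def2-TZVP the 2-chlorophenyl member's barrier moves by -2.0 kcal/mol and the (trimethylsilyl)methyl member's by -2.5 kcal/mol; the gap between the two, counted as the (trimethylsilyl)methyl member's barrier less the 2-chlorophenyl member's, changes from +4.2 kcal/mol to +3.7 kcal/mol, by 0.5 kcal/mol.

For the 86 pairs counted in this class, which 41 reactions make up, a barrier's move has a median size of 2.5 kcal/mol, a gap's move one of 0.1 kcal/mol, and eight of ten gaps move by no more than 0.4 kcal/mol; where the gap is called at B3LYP-D3(BJ)/def2-SVP, in 29 pairs, the order holds at B3LYP-D3(BJ)/def2-TZVP in 26, turns in none and is too close to call in 3; this pair is among those counted.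

When a further pair of the class is taken up, the gap at B3LYP-D3(BJ)/def2-TZVP is estimated as the gap at B3LYP-D3(BJ)/def2-SVP, plus or minus 0.4 kcal/mol in eight cases of ten; a barrier by itself moves by 2.5 kcal/mol in the median, at least twice as far as a gap (0.1 kcal/mol); none of these numbers says how accurate either level is.

Here the gap moves by 0.5 kcal/mol, which is beyond the allowance of 0.4 kcal/mol; the 2-chlorophenyl member has the lower barrier at B3LYP-D3(BJ)/def2-SVP and at B3LYP-D3(BJ)/def2-TZVP alike: the order holds.

How often such an estimate holds was counted on some computed cases of the class; for further cases it may hold less often.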